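Groups on the reacting atoms, straight from the drawing `[CH:2]#[N+:8][NH-:7].O=[N+]([O-])/[CH:1]=[CH:9]/C1CC1>>O=[N+]([O-])[C@H:1]1[NH:7][N:8]=[CH:2][C@@H:9]1C1CC1`: C1 carries a nitro group and one hydrogen, C9 carries a cyclopropyl ring and one hydrogen, and these two carbons share a double bond with nitro and cyclopropyl drawn trans. The step drawn here, read from left to right, is a 1,3-dipolar cycloaddition of a nitrile imine to an alkene.

The other molecule, `[CH:2]#[N+:8][NH-:7]`, is a chain of three heavy atoms. C2 carries one hydrogen and a triple bond to N8; N8 carries a formal plus charge and no hydrogen; N7 carries a formal minus charge and one hydrogen. Neither end of the chain has a substituent beyond that hydrogen. In the alkene partner, `O=[N+]([O-])/[CH:1]=[CH:9]/C1CC1`, the formal charges sit inside the nitro group, on its nitrogen and one oxygen.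

Two bonds form. C2-C9 links the carbon end of the chain to the alkene carbon with the cyclopropyl ring, and N7-C1 links the nitrogen end to the alkene carbon with the nitro group. C9-C1 drops to a single bond, and C2-N8, drawn triple, stands double in the product. The nitro group and the cyclopropyl ring take no part in the bond changes. In the calculation, the reacting atoms form a ring of five atoms at the saddle point.

New in `O=[N+]([O-])[C@H:1]1[NH:7][N:8]=[CH:2][C@@H:9]1C1CC1` is a five-membered ring with two adjacent nitrogens. C1 now bears the nitro group, one hydrogen and N7; C9 bears the cyclopropyl ring, one hydrogen and C2. N7 keeps its hydrogen, C2 keeps its hydrogen, and N8 has none. The formal charges on N7 and N8 are gone, and C1 and C9 are stereocentres, each drawn with a defined configuration.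

Gas phase, electronic energies, barriers from the complex of the two partners; the geometries come from B3LYP-D3(BJ)/def2-SVP. The two molecules first bind to a complex that lies 9.5 kcal/mol below them at B3LYP-D3(BJ)/def2-SVP; from the separated molecules the saddle point stands at 1.6 kcal/mol: the barriers here count from the complex, where the climb starts. One caution: in a basis of this size each partner borrows the other's basis functions once the two are close, which lowers the complex and the transition state by a few kcal/mol against the separated molecules (basis-set superposition). Between B3LYP-D3(BJ)/def2-SVP and B3LYP-D3(BJ)/def2-TZVP this step's barrier moves by +0.2 kcal/mol: from 11.1 kcal/mol to 11.3 kcal/mol. Among the 285 steps of its class computed alike the median move is +0.7 kcal/mol; between +0.1 kcal/mol and +1.5 kcal/mol lie eight of ten: this step lies inside that span. The barrier at B3LYP-D3(BJ)/def2-SVP with the class's median added came within 0.8 kcal/mol of the barrier at B3LYP-D3(BJ)/def2-TZVP in eight of ten or more of these steps: allow for as much on a next step of the class. For this step too the sum came within the allowance: 11.8 kcal/mol, 0.5 kcal/mol from its barrier at B3LYP-D3(BJ)/def2-TZVP; without the median added the miss is 0.2 kcal/mol; this step is one of the 285 steps counted.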